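A: Here is the step: `CC/[CH:4]=[CH:2]/[CH:8]=[CH:5]\[CH:1]=[C:3]=O>>CC[C@H:4]1[CH:2]=[CH:8][CH:5]=[CH:1][C:3]1=O`. One bond has to be made, C3-C4, and nothing has to break outright. The remaining work is a shift of order along the chain.

B: Spell out that shift.

A: C1-C5 rises to a double bond, and so does C8-C2. C3-C1, C5-C8 and C2-C4 each drop to a single bond. C3 keeps its double bond to oxygen.

B: What name does that go by?

A: The step drawn here, read from left to right, is a six-electron ring closure of a dienylketene to a cyclohexa-2,4-dienone.

B: What sits on the reacting atoms?

A: C4 bears an ethyl group and one hydrogen, and it is bonded to C2. C3 has no hydrogen: it is the central carbon of the ketene, bonded to C1 and to oxygen. In the product, C4 is a stereocentre, with ethyl, hydrogen, C2 and C3 around it, and C3 is a ring ketone carbon. The drawn product holds a six-membered ring.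

B: Then my questions. How long is the forming bond at the transition state? How far has it come? Do the other five bonds show much change there? And where does the transition state lie between the two ends?

A: Start with the distance. The optimised saddle point has a single imaginary frequency of 449i cm-1 and a C3-C4 distance of 2.20 Å at the transition state. The same bond ends up with a C3-C4 distance of 1.54 Å at the product end of the path.

B: And in bond order?

A: A word on terms: bond orders are Wiberg bond orders in the IAO basis and charges are IAO charges, at B3LYP-D3(BJ)/def2-SVP. The saddle point has a bond order of 0.28 for C3-C4 at the transition state, and C3-C4 stands at 28% of its change in bond order.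

B: Now the chain. Start with C1-C5 and C8-C2.

A: Those show a bond order of 1.29 for C1-C5 and a bond order of 1.27 for C8-C2. The other three show a bond order of 1.45 for C3-C1, a bond order of 1.55 for C5-C8 and a bond order of 1.55 for C2-C4.

B: So where does that put it?

A: This is an early transition state, and the path runs in one stage.

B: What happens to the charges at the two ends of the forming bond?

A: At the ketene end, the calculation places 0.44 e on C3 at the reactant end of the path and 0.39 e on C3 at the transition state. At the ethyl-bearing end, the values are -0.12 e on C4 at the reactant end of the path and -0.16 e on C4 at the transition state.

B: How high is the climb?

A: One convention applies here: barriers are counted from the reactant at its lowest located minimum; unless something else is named they are given in electronic energy, in the gas phase, at ωB97M-V/def2-TZVP//B3LYP-D3(BJ)/def2-SVP. The computed climb comes out as a 12.7 kcal/mol barrier in electronic energy above the reactant at its lowest located minimum at ωB97M-V/def2-TZVP//B3LYP-D3(BJ)/def2-SVP in the gas phase.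

B: And where does the step end?

A: The computed profile closes with a -24.9 kcal/mol reaction energy in electronic energy between the separate, relaxed molecules of the two sides at ωB97M-V/def2-TZVP//B3LYP-D3(BJ)/def2-SVP in the gas phase.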